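Student: Looking at `Cl[C:4]#[CH:6].C[B:1](Cl)[Cl:8]>>C[B:1](Cl)/[CH:6]=[C:4](/Cl)[Cl:8]`, which bonds change, how far has each one come at the saddle point, and how high is the climb?

Tutor: Let us begin with the frontier orbitals of the two molecules, and with their names: partner A is `[CH:6]#[C:4]Cl`, which bears C4 and C6, and partner B is `C[B:1](Cl)[Cl:8]`, which bears B1 and Cl8. On the first side of the pairing stand the HOMO of partner A at -7.5 eV at B3LYP-D3(BJ)/def2-SVP and the LUMO of partner A at 0.9 eV at B3LYP-D3(BJ)/def2-SVP. On the second side stand the HOMO of partner B at -8.4 eV at B3LYP-D3(BJ)/def2-SVP and the LUMO of partner B at -1.1 eV at B3LYP-D3(BJ)/def2-SVP. Pairing filled with empty across the two molecules, the gap from the HOMO of partner A to the LUMO of partner B at B3LYP-D3(BJ)/def2-SVP, 6.4 eV, is smaller than the gap from the HOMO of partner B to the LUMO of partner A at B3LYP-D3(BJ)/def2-SVP, 9.4 eV.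

The step drawn here, read from left to right, is a haloboration of an alkyne, boron and the halogen adding to one side over four centres.

Now read the drawing atom by atom. C6 is the alkyne carbon that carries the hydrogen, and C4 is the alkyne carbon that carries a chlorine. Boron carries a methyl group and two chlorines. In the product, C6 is joined to boron, so C6-B1 forms. C4 now holds two chlorines, so C4-Cl8 forms as well. B1-Cl8 breaks, and boron keeps its methyl group and its other chlorine. The triple bond C6-C4 of the drawing becomes the double bond of the product. Two bonds form and one breaks, all in the same step. That leaves several open questions. Does the boron end or the chlorine end of this exchange move first? And how stretched are the bonds at the saddle point?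

The optimised saddle point has 1.70 Å for C6-B1 and 2.54 Å for C4-Cl8 and 1.95 Å for B1-Cl8 at the transition state. For comparison, the breaking bond starts out with B1-Cl8 at 1.76 Å at the reactant end of the path. The two new bonds finish with C6-B1 at 1.55 Å at the product end of the path and C4-Cl8 at 1.73 Å.

How far has each bond travelled? By bond order is meant the Wiberg bond order in the IAO basis, by charge the IAO charge, at B3LYP-D3(BJ)/def2-SVP. C6-B1 has covered 63% of the way to its product bond order at the transition state, while C4-Cl8 has covered 17% of the way to its product bond order. Meanwhile, B1-Cl8 has covered 35% of the way to its product bond order. On average the three forming and breaking bonds stand at 38% of their change in bond order, and this is an early transition state. Along the route, along the path C6-B1 changes before C4-Cl8, and along the path B1-Cl8 and C4-Cl8 change together. The path has a single stage.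

Which partner gives electrons on the way up? At this point, partner A has given up 0.34 e of charge at the transition state, and partner B has taken up 0.34 e of charge at the transition state.

Now for the energies. Read every energy as electronic energy at ωB97M-V/def2-TZVP on geometries from B3LYP-D3(BJ)/def2-SVP in the gas phase unless the sentence names something else, and every barrier as measured from the complex of the two partners. The calculation gives a 21.7 kcal/mol barrier above the complex of the two partners, in electronic energy at ωB97M-V/def2-TZVP//B3LYP-D3(BJ)/def2-SVP in the gas phase. What does it cost to bend each partner into shape? The electronic distortion energy of partner B at B3LYP-D3(BJ)/def2-SVP in the gas phase, 25.6 kcal/mol, is larger than that of partner A, 16.8 kcal/mol. And where does the step end? It ends with a -18.6 kcal/mol reaction energy between the minima at the two ends of the path, in electronic energy at ωB97M-V/def2-TZVP//B3LYP-D3(BJ)/def2-SVP in the gas phase.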